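In `[H]/[N:1]=[CH:8]/C.C[C:2](C)=[C:7](C)C>>C[C:2]1(C)[NH:1][C@H:8](C)[C:7]1(C)C`, the groups at the reacting atoms can be read straight off the drawing: the imine nitrogen N1 carries a single hydrogen, the imine carbon C8 carries a hydrogen and a methyl group, and the alkene carbons C2 and C7 each carry two methyl groups. The steps classed with this one are steps that start from two molecules, taken from a public data set and computed anew; they share one pattern of bonds with it: a carbon-carbon bond forms, a carbon-nitrogen bond forms, a carbon-carbon double bond becomes a single bond and a carbon-nitrogen double bond becomes a single bond. For the class it counts which bonds change and which of them share an atom, nothing else in the molecules; no member has more than 10 non-hydrogen atoms. The first molecule is the imine of acetaldehyde with ammonia. The second is tetramethylethylene, whose two ends are identical. Two new bonds join them: C7-C8 forms between an alkene carbon and the imine carbon, and C2-N1 forms between the other alkene carbon and the imine nitrogen. C2-C7 drops to a single bond, and C8-N1 drops to a single bond. At the saddle point, N1, C2, C7 and C8 form a ring of four atoms. The product is an azetidine, a saturated four-membered ring of one nitrogen and three carbons: N1 is now a secondary amine nitrogen bearing a hydrogen, C2 and C7 are neighbouring ring carbons with two methyl groups apiece, and C8 is a ring carbon with a methyl group and a hydrogen, drawn as a defined stereocentre. Counted from the separated molecules: electronic energies, gas phase, geometries from B3LYP-D3(BJ)/def2-SVP throughout. Between M06-2X/def2-TZVP and ωB97M-V/def2-TZVP this step's barrier moves by -0.5 kcal/mol: from 65.6 kcal/mol to 65.1 kcal/mol. In its class, 85 steps computed alike, the same change comes to -1.0 kcal/mol in the median and to between -2.0 kcal/mol and -0.4 kcal/mol in eight of ten: this step lies inside that span. The rule to carry over to a next step of this class computed alike: barrier at M06-2X/def2-TZVP plus the class's median gives the barrier at ωB97M-V/def2-TZVP, within 1.0 kcal/mol for eight of ten or more of the steps counted. This step's own barriers, 65.6 kcal/mol at M06-2X/def2-TZVP and 65.1 kcal/mol at ωB97M-V/def2-TZVP, differ by 0.5 kcal/mol; the class's median added gives a sum of 64.6 kcal/mol, 0.5 kcal/mol away: within the allowance. This step is one of the 85 steps counted.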